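As drawn, `C/[C:8](c1ccccc1)=[S+:9]\[O-:5]` carries two groups on C8, a methyl group and a phenyl ring, and C8 is double-bonded to S9, which also holds O5. S9 bears a formal positive charge and O5 a formal negative charge. The molecule is the oxide of thioacetophenone, a chain of carbon, sulfur and oxygen with sulfur in the middle, and the double bond is drawn with the phenyl ring trans to O5 and the methyl group cis to it. The partner, `FC(F)(F)[C:3]#[CH:2]`, is trifluoropropyne. Its triple bond joins C3, which carries the trifluoromethyl group, to C2, which carries one hydrogen.

The whole change as drawn is `C/[C:8](c1ccccc1)=[S+:9]\[O-:5].FC(F)(F)[C:3]#[CH:2]>>C[C@@:8]1(c2ccccc2)[S:9][O:5][C:3](C(F)(F)F)=[CH:2]1`. Two new bonds form in the same step: C8-C2 joins the carbon with the methyl group and the phenyl ring to the hydrogen-bearing end of the triple bond, and O5-C3 joins the oxygen to the end with the trifluoromethyl group. C8-S9 drops to a single bond, and C2-C3 drops to a double bond. The reacting atoms make up a ring of five atoms at the transition state.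

The product, `C[C@@:8]1(c2ccccc2)[S:9][O:5][C:3](C(F)(F)F)=[CH:2]1`, is a five-membered ring of three carbons, one sulfur and one oxygen, running C8, S9, O5, C3, C2 and back to C8. The formal charges on S9 and O5 are gone. The methyl group and the phenyl ring both stay on C8, which now has four single bonds and is drawn as a stereocentre. The trifluoromethyl group stays on C3 and the hydrogen stays on C2, so these two groups sit on neighbouring ring atoms. O5 stands between S9 and C3.

This reaction's class has a card, which rests on 43 reactions of our own computing; each is, as drawn, a 1,3-dipolar cycloaddition of a sulfine (a thiocarbonyl oxide) to an alkyne, and has a path that joins its two ends; all of them are computed here along the path that bonds the substituted carbon of the alkyne to the oxygen end of the dipole, and vary in the group trans to the oxygen on the thiocarbonyl S-oxide's methyl-bearing carbon and in the group on the triple bond; the same holds of this reaction, which is not one of them. At ωB97M-V/def2-TZVP//B3LYP-D3(BJ)/def2-SVP in the gas phase, all energies are electronic; a barrier counts from the separated molecules. From 18.5 kcal/mol to 23.8 kcal/mol run the middle eight tenths of the card's barriers; their median, 21.2 kcal/mol, is what the card estimates for this reaction. With each member left out in turn, the median of the others misses its barrier by 1.7 kcal/mol on the mean and comes within two kcal/mol for 60% of them. This reaction's barrier from the calculation itself is 19.2 kcal/mol. Against the card's middle eight tenths this barrier lies inside the span. The estimate missed by 2.0 kcal/mol, too high; that is about as large as the card's mean error of 1.7 kcal/mol. At the saddle point, for C8-C2 eight of ten of the card's reactions have 2.06 Å to 2.26 Å; their median, the estimate, is 2.12 Å, and the calculation gives 2.25 Å, 0.13 Å from it; for O5-C3 eight of ten of the card's reactions have 2.08 Å to 2.44 Å; their median, the estimate, is 2.28 Å, and the calculation gives 2.08 Å, 0.20 Å from it. The estimate has the two forming bonds the wrong way round: it makes O5-C3 the longer, the calculation C8-C2. By how far its bonds have changed, this is an early transition state.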